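What could the forecaster see? It had the two drawn structures, the reactant `C/[CH:7]=[C:8](\O)[C:3](C)(C)[CH:6]=O` and the product `C[C@@H:7]([CH:6]=O)[C:8](O)=[C:3](C)C`, the list of bonds that change, the level and the medium. It had no geometry of the saddle point and no energy.

What do the drawings themselves say? In the reactant the aldehyde carbon C6 is bonded to C3, a carbon that also bears two methyl groups and is bonded to C8. C8 bears the hydroxyl group and is doubly bonded to C7, which bears a methyl group. Between the two drawings C3-C6 breaks and C6-C7 forms. C8-C7 drops to a single bond, and C3-C8 rises to a double bond. The reacting atoms C3, C8, C7 and C6 make a ring of four atoms at the transition state.

What shape did the forecaster picture for the saddle point? The forecaster reasoned that the carbonyl carbon could keep some bonding to both carbons at once. It expected a bridged arrangement with two long partial bonds, and it guessed that the breaking one would be a shade the shorter because the old bond should keep more of its character.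

How high did it expect the barrier to be? The forecaster argued that the hydroxyl group should feed electron density toward C7 and so make a shift in one event feasible. It thought that a four-centre carbon shift with a bent carbonyl bridge would cost a great deal of distortion, so that the barrier should be high.

Where did it place the transition state? The forecaster judged that the gain from the more substituted alkene would be roughly offset by the change at the aldehyde-bearing carbon, so that the two sides should lie close in energy. From this it expected a central transition state.

What does the saddle point look like in the calculation? It shows C6-C7 at 1.91 Å and C3-C6 at 1.93 Å at the transition state. On what the next numbers mean: bond orders are Wiberg bond orders in the IAO basis and charges are IAO charges, at B3LYP-D3(BJ)/def2-SVP on the data set's geometries. The calculation gives a bond order of 0.52 for C6-C7 at the transition state and a bond order of 0.51 for C3-C6. For the two bonds of the three-carbon unit it gives a bond order of 1.17 for C3-C8 and a bond order of 1.21 for C8-C7. On the average of the two: the two forming and breaking bonds have made 50% of their change in bond order on average.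

How are the energies counted? The convention is this: unless something else is named, an energy here is an electronic energy at B3LYP-D3/TZVP in the gas phase, and a barrier is counted from the reactant as the data set optimised it on its own. The energies are the RGD1 data set's own, at B3LYP-D3/TZVP; the set assigned the saddle point to this reaction with a trained classifier and reports no path followed from it at a DFT level; bond orders and charges are ours, at B3LYP-D3(BJ)/def2-SVP on the data set's geometries.

How high is the climb? The calculation gives a 51.8 kcal/mol barrier in electronic energy at B3LYP-D3/TZVP in the gas phase (above the reactant as the data set optimised it on its own). For the two sides it gives a reaction energy in electronic energy at B3LYP-D3/TZVP in the gas phase (between the molecules of the two sides, each as the data set optimised it on its own) that comes to 0.1 kcal/mol. The way back has a 51.7 kcal/mol reverse barrier in electronic energy at B3LYP-D3/TZVP in the gas phase (above the product as the data set optimised it on its own).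

What became of each item? On the forming bond: the blind forecast of 2.22 Å for C6-C7 at the transition state was 0.31 Å too long. On the breaking bond: the forecast of 2.15 Å for C3-C6 was 0.22 Å too long. On the position of the saddle point: the blind forecast that the transition state would be central holds: this is a central transition state. On the barrier: the blind forecast of 38.0 kcal/mol for the barrier in electronic energy at B3LYP-D3/TZVP in the gas phase (above the reactant as the data set optimised it on its own) was 13.8 kcal/mol too low.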